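`FC(F)(F)/[CH:3]=[CH:4]/[CH:2]=[CH2:9].O=C[C:1](Br)=[CH2:5]`

Notes to self on the six-atom ring where everything happens: at the saddle point the reacting atoms C1, C5, C3, C4, C2 and C9 form a ring of six, in the exo arrangement, with the diene s-cis.

The diene is `FC(F)(F)/[CH:3]=[CH:4]/[CH:2]=[CH2:9]`. It carries the trifluoromethyl group on C3, and its other terminus is the methylene C9. The alkene partner is `O=C[C:1](Br)=[CH2:5]`. Here C1 bears both the bromine and the aldehyde group, and C5 is a plain methylene end. The whole step is `FC(F)(F)/[CH:3]=[CH:4]/[CH:2]=[CH2:9].O=C[C:1](Br)=[CH2:5]>>O=C[C@:1]1(Br)[CH2:9][CH:2]=[CH:4][C@@H:3](C(F)(F)F)[CH2:5]1`.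

Reading the bonds off the drawings: C9-C1 forms and C3-C5 forms, two new bonds. C9-C2 drops to a single bond, C4-C3 drops to a single bond, and C1-C5 drops to a single bond. C2-C4 rises to a double bond. The product `O=C[C@]1(Br)CC=C[C@@H](C(F)(F)F)C1` is a cyclohexene, with the bromine and the aldehyde group on one ring carbon and the trifluoromethyl group on another, one methylene apart.

All geometries, meaning the saddle point and the minima on either side of it, were optimised at B3LYP-D3(BJ)/def2-SVP in the gas phase. The other four levels are single points on those structures.

Open questions for these notes. How high is the barrier at the geometry's own level? What does going to each of the other levels do to that number? Which way does each shift go, and by how much?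

Convention before any energies: what follows is electronic energy at B3LYP-D3(BJ)/def2-SVP in the gas phase wherever nothing else is named, with each barrier counted from the separated molecules.

Shifts come ahead of the absolute numbers, and I take the levels by name, starting with the two that share a basis set. For the level lacking the dispersion term, set against B3LYP-D3(BJ)/def2-SVP, B3LYP/6-31G(d)//B3LYP-D3(BJ)/def2-SVP raises the barrier, counted from the separated molecules, by 10.4 kcal/mol, both in electronic energy in the gas phase. With the dispersion term kept, set against B3LYP-D3(BJ)/def2-SVP, B3LYP-D3(BJ)/6-31G(d)//B3LYP-D3(BJ)/def2-SVP moves the barrier, counted from the separated molecules, by 0.4 kcal/mol, which counts as about the same, both in electronic energy in the gas phase.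

Then the two triple-zeta single points. Set against B3LYP-D3(BJ)/def2-SVP, PBE0-D3(BJ)/def2-TZVP//B3LYP-D3(BJ)/def2-SVP raises the barrier, counted from the separated molecules, by 2.1 kcal/mol, both in electronic energy in the gas phase. For the remaining level, set against B3LYP-D3(BJ)/def2-SVP, ωB97X-D/def2-TZVP//B3LYP-D3(BJ)/def2-SVP raises the barrier, counted from the separated molecules, by 8.7 kcal/mol, both in electronic energy in the gas phase.

Now the barriers themselves, in the same order of levels, so I can quote any of them with its label attached: the barrier in electronic energy above the separated molecules in the gas phase, always with the saddle point and the minima on both sides as optimised at B3LYP-D3(BJ)/def2-SVP, comes to 9.8 kcal/mol at B3LYP-D3(BJ)/def2-SVP, 20.2 kcal/mol at B3LYP/6-31G(d), 9.3 kcal/mol at B3LYP-D3(BJ)/6-31G(d), 11.9 kcal/mol at PBE0-D3(BJ)/def2-TZVP and 18.5 kcal/mol at ωB97X-D/def2-TZVP.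

Reaction energies get a paragraph of their own, same order. At the geometry's own level the calculation finds a -49.7 kcal/mol reaction energy in electronic energy between the separate, relaxed molecules of the two sides at B3LYP-D3(BJ)/def2-SVP in the gas phase. Next in line is a -39.1 kcal/mol reaction energy in electronic energy between the separate, relaxed molecules of the two sides at B3LYP/6-31G(d)//B3LYP-D3(BJ)/def2-SVP in the gas phase. Then comes a -49.2 kcal/mol reaction energy in electronic energy between the separate, relaxed molecules of the two sides at B3LYP-D3(BJ)/6-31G(d)//B3LYP-D3(BJ)/def2-SVP in the gas phase. The fourth entry is a -51.8 kcal/mol reaction energy in electronic energy between the separate, relaxed molecules of the two sides at PBE0-D3(BJ)/def2-TZVP//B3LYP-D3(BJ)/def2-SVP in the gas phase. The list closes with a -48.2 kcal/mol reaction energy in electronic energy between the separate, relaxed molecules of the two sides at ωB97X-D/def2-TZVP//B3LYP-D3(BJ)/def2-SVP in the gas phase.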